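Bonds to make and break, read off the labels in `CN(C)C(=O)[C@@H:4]1[CH:7]=[CH:8][CH2:3][CH:11]=[CH:2]1>>CN(C)C(=O)[c:4]1[cH:7][cH:8][cH:3][cH:11][cH:2]1.[H][H]`. As drawn, from left to right, this step is a loss of dihydrogen from a cyclohexa-1,4-diene to an arene. One bond is new: H4-H3. Two bonds are gone: H4-C4 and C3-H3. On the left stands one molecule, `CN(C)C(=O)[CH:4]1[CH:7]=[CH:8][CH2:3][CH:11]=[CH:2]1`, a six-membered carbon ring carrying a dimethylamide group. On the right stand two molecules: `CN(C)C(=O)[c:4]1[cH:7][cH:8][cH:3][cH:11][cH:2]1`, the arene carrying that group, and `[H][H]`, dihydrogen, which consists of H4 and H3 and nothing else. C4 and C3 are the two saturated ring carbons of the reactant, and they stand opposite each other across the ring. C4 carries H4 and the dimethylamide group; in the product the group remains on C4, which has no hydrogen left. C3 carries H3 and another hydrogen, and that other hydrogen is the one C3 has in the product. The two hydrogens that end up bonded to each other start on different carbons, with no bond between them in the reactant. C7-C8 and C11-C2 are drawn as double bonds in the reactant, and in the product they are bonds of the arene ring. C4-C7, C4-C2, C8-C3 and C3-C11 are drawn single in the reactant, and each gains double-bond character in the arene. Each reaction energy is the difference between the separate, relaxed molecules of the two sides: what the product side has, less what the reactant side has; energies, geometries and harmonic frequencies alike come from B3LYP-D3(BJ)/def2-SVP, gas phase; in this class one molecule becomes two; 298.15 K, every species an ideal gas at 1 atm. This step's reaction energy: -3.7 kcal/mol in electronic energy, -17.5 kcal/mol in free energy; the correction is -13.8 kcal/mol. The entropy term alone comes to -8.0 kcal/mol: two molecules move and turn freely where one did, and what was vibration is now free motion; the remaining -5.8 kcal/mol of the correction comes from zero-point energy and thermal enthalpy. Over all 8,144 computed steps in which one molecule becomes two, whatever their class, none larger than 24 non-hydrogen atoms, the median correction is -15.1 kcal/mol, four in five from -17.1 kcal/mol to -13.3 kcal/mol; a step of an unknown class can go by this: take 15.1 kcal/mol off its electronic reaction energy, give or take 2.0 kcal/mol. That margin comes from the steps counted, most of which lose a small molecule, and does not hold for every class: many steps that split a molecule take off about 18 kcal/mol. Narrowed to this class (117 counted steps) the median correction is -13.8 kcal/mol and four in five fall between -15.3 kcal/mol and -13.3 kcal/mol; this step lies inside that range. For a further step of the class: take 13.8 kcal/mol off its electronic reaction energy to obtain the one in free energy; margin 1.5 kcal/mol (how far that range reaches from its median); neither margin says how accurate a reaction energy is at this level: each measures the spread of the correction. This step by the coarser rule: -18.8 kcal/mol, against -17.5 kcal/mol from the calculation, a gap of 1.3 kcal/mol, inside that rule's margin of 2.0 kcal/mol. With the class's median, -3.7 kcal/mol less 13.8 kcal/mol, the estimate for this step, -17.5 kcal/mol, meets the computed value to the tenth; on this step the class's rule is the closer of the two.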